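Bonds to make in `C[C:8]#[N+:3][S-:9].CC(C)(C)[C:4]#[CH:5]>>CC(C)(C)[c:4]1[c:8](C)[n:3][s:9][cH:5]1`: C8-C4 and S9-C5. Those two form; nothing is broken outright, but C8-N3 and C4-C5 each give up bond order on the way to the product. As drawn, from left to right, this step is a 1,3-dipolar cycloaddition of a nitrile sulfide to an alkyne.

Start with the nitrile sulfide, a chain of three reacting atoms: C8, N3, S9. C8 carries a methyl group and is triple-bonded to N3. N3 holds the formal plus charge and has S9 on its other side. S9 is the end of the chain, holds the formal minus charge and is bonded to N3 alone. The two ends of the chain are therefore C8 and S9, and these are the atoms that pick up new partners.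

The alkyne has its triple bond between C4 and C5. C4 carries a tert-butyl group, a quaternary carbon with three methyl groups on it, and has no hydrogen. C5 is the terminal alkyne carbon and carries one hydrogen. The pairing as drawn puts C8 on C4 and S9 on C5, which places the methyl-bearing carbon next to the tert-butyl-bearing carbon and gives the hydrogen-bearing carbon a bond to sulfur. The nitrogen-sulfur link stands on both sides of the arrow.

New in the product is a five-membered ring of C4, C5, S9, N3 and C8, closed by C8-C4 and S9-C5. It is drawn neutral at every atom, with the formal charges gone.

Both barriers are electronic energies in the gas phase, counted from the separated molecules, on geometries from B3LYP-D3(BJ)/def2-SVP. This step's barrier reads 18.4 kcal/mol at M06-2X/def2-TZVP and 16.6 kcal/mol at ωB97M-V/def2-TZVP, a move by -1.8 kcal/mol. Over 298 steps of the class, computed alike, that change has a median of -1.8 kcal/mol; its middle eight tenths run from -2.5 kcal/mol to -1.2 kcal/mol: this step lies inside that span. A next step of this class computed alike: its barrier at M06-2X/def2-TZVP plus the class's median, give or take 0.7 kcal/mol, is what to expect at ωB97M-V/def2-TZVP: it held in eight of ten or more of these steps. For this step the sum is 16.6 kcal/mol and the barrier at ωB97M-V/def2-TZVP 16.6 kcal/mol: 0.0 kcal/mol apart, within the allowance.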